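Start with what the forecaster could see. It had the open chain `[H]/N=[C:2](/C/[CH:4]=[N:1]/C)[O:3]C`, the product `[H]/N=[C:2]1/C[CH:4]([O:3]C)[N:1]1C`, and the list of bonds that change. It had no energy, no length and no bond order from any calculation. You can read the same things off the drawings yourself. C2 carries the methoxy oxygen O3 and an exocyclic nitrogen with its hydrogen. One methylene carbon joins C2 to C4, and C4 is double-bonded to N1, which bears a methyl group. In the product N1 is bonded to C2, so a ring of four atoms has closed, and the methoxy group now stands on C4. That means C2-N1 forms, C4-O3 forms and C2-O3 breaks.

How did the forecaster get from there to a barrier? The forecaster reasoned that a route through separated charges would be very costly without a surrounding medium, so it pictured the oxygen handed across from C2 to C4 while the ring closes. It thought that the short tether would give N1 a poor angle of attack on C2. The forecaster argued that the oxygen would have to reach across the diagonal of the ring, and that the exocyclic nitrogen could do little to steady any charge. It concluded that the barrier should be high.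

And the geometry? The forecaster expected C2-N1 to be clearly shortened at the saddle point yet still above its final length. It expected C2-O3 to be stretched there. The forecaster reasoned that all three bonds would stand roughly midway in their change, so that the transition state should be central.

Now to the calculation, and geometry comes first. The reacting atoms form a ring of four atoms at the saddle point, and the vibration that carries the molecule across it has a single imaginary frequency of 503i cm-1. How close has the nitrogen come to its carbon? The optimised saddle point has C2-N1 measuring 2.25 Å at the transition state, against C2-N1 measuring 1.39 Å at the product end of the path. On that distance, the blind forecast of 1.85 Å for C2-N1 at the transition state came out 0.40 Å too short. What about the bond that lets the oxygen go? It starts with C2-O3 measuring 1.36 Å at the reactant end of the path, and the computed structure shows C2-O3 measuring 2.13 Å at the transition state. The forecast of 1.95 Å for C2-O3 came out 0.18 Å too short. For the arriving end of the oxygen, C4-O3 at the transition state, 1.77 Å, is shorter than C2-O3, 2.13 Å.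

How high is the climb? You need a convention before any energy: what follows is electronic energy at ωB97M-V/def2-TZVP on geometries from B3LYP-D3(BJ)/def2-SVP in the gas phase wherever nothing else is named, with each barrier counted from the minimum at the reactant end of the path. The calculation finds a barrier of 84.5 kcal/mol in electronic energy above the minimum at the reactant end of the path at ωB97M-V/def2-TZVP//B3LYP-D3(BJ)/def2-SVP in the gas phase. Set against that number, the blind forecast of 45.0 kcal/mol for the barrier in electronic energy above the minimum at the reactant end of the path at ωB97M-V/def2-TZVP//B3LYP-D3(BJ)/def2-SVP in the gas phase came out 39.5 kcal/mol too low. Across the whole step you get a reaction energy of 4.9 kcal/mol in electronic energy between the minima at the two ends of the path at ωB97M-V/def2-TZVP//B3LYP-D3(BJ)/def2-SVP in the gas phase.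

One question is left: where along the path does the saddle point sit? A word on terms: by bond order is meant the Wiberg bond order in the IAO basis, by charge the IAO charge, at B3LYP-D3(BJ)/def2-SVP. Bond by bond, C2-O3 has covered 77% of the way to its product bond order at the transition state, and C4-O3 has covered 49% of the way to its product bond order. For the ring-closing bond, C2-N1 has covered 22% of the way to its product bond order. Set against the guess that each bond would stand roughly midway, C2-O3 has gone further and C2-N1 less far. Over the set, on average the three forming and breaking bonds stand at 49% of their change in bond order. As to position, the blind forecast that the transition state would be central holds: this is a central transition state.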